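`[N-:8]=[N+:7]=[O:4].CCOC(=O)/[CH:5]=[CH:9]/C`

Two bonds have to be made, O4-C5 and N8-C9, in the reaction as drawn: `[N-:8]=[N+:7]=[O:4].CCOC(=O)/[CH:5]=[CH:9]/C>>CCOC(=O)[C@H:5]1[O:4][N:7]=[N:8][C@@H:9]1C`. The step drawn here, read from left to right, is a 1,3-dipolar cycloaddition of nitrous oxide to an alkene. Nitrous oxide is drawn as the chain N8, N7, O4, with N7 in the middle: N7 bears a formal positive charge, the terminal N8 a formal negative charge, and N7 is doubly bonded to each of its two neighbours. The other reactant is the ethyl ester of crotonic acid. Its double bond joins C5 and C9. C5 bears the ester group, through the carbonyl carbon, and one hydrogen; C9 bears a methyl group and one hydrogen; the ester and methyl groups stand trans across C5-C9. The product side holds one neutral molecule with a five-membered ring, in which O4 is bonded to C5 and N7, N8 is bonded to N7 and C9, and C5 is bonded to C9. On the way to this ring, O4-N7 drops to a single bond, and C5-C9 drops to a single bond. The product is drawn with a double bond between N7 and N8 and with formal charges on neither atom. C5 and C9 are stereocentres, each drawn with a defined configuration. The comparison is of electronic energies in the gas phase; both levels are run on one set of geometries, from B3LYP-D3(BJ)/def2-SVP; reaction energies are differences between the separate, relaxed molecules of the two sides. For this step the calculation gives a reaction energy of -2.6 kcal/mol at B3LYP-D3(BJ)/def2-SVP and of 0.8 kcal/mol at B3LYP-D3(BJ)/def2-TZVP: the reaction energy shifts by +3.4 kcal/mol; so the reaction energy changes sign with the level. Among the 152 steps counted for this class, the shift has a median of +4.0 kcal/mol, eight of ten from +3.4 kcal/mol to +4.7 kcal/mol; among those counted, this step lies at the lower end of that span. As to a further step of the class, add 4.0 kcal/mol to its reaction energy at B3LYP-D3(BJ)/def2-SVP to estimate the one at B3LYP-D3(BJ)/def2-TZVP, allowing 0.7 kcal/mol (how far that span reaches from its median); such a margin covers the move from one level to the other and says nothing of the error left at the second. Worked on this step, -2.6 kcal/mol plus 4.0 kcal/mol makes 1.4 kcal/mol, against 0.8 kcal/mol at B3LYP-D3(BJ)/def2-TZVP, a gap of 0.6 kcal/mol, inside the margin. With the geometries unchanged, a better level, ωB97M-V/def2-TZVP, gives this step a reaction energy of -7.7 kcal/mol. In electronic energy the step is therefore downhill, not uphill.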